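In `Fc1ccccc1[C:9]#[N+:1][O-:8]` the carbon C9 carries a phenyl ring with a fluorine next to the point of attachment, and it is joined through a triple bond to N1, which bears a formal positive charge; O8, at the end of this chain of three atoms, bears the formal negative charge. In `COC(=O)[C:6]#[C:7]C(F)(F)F` the triple bond C6-C7 stands between two groups: a methyl ester group on C6 and a trifluoromethyl group on C7. The product `COC(=O)[c:6]1[c:9](-c2ccccc2F)[n:1][o:8][c:7]1C(F)(F)F` holds a ring of five atoms as drawn, in which C9 is bonded to C6 and O8 to C7. Two bonds form: C9-C6 forms, and O8-C7 forms. The ester group ends up beside the carbon that carries the fluorophenyl ring, and the trifluoromethyl group beside the oxygen. At the saddle point the reacting atoms form a ring of five atoms. The saddle point and the minima on both sides were optimised at B3LYP-D3(BJ)/def2-SVP in the gas phase, and every other level enters as a single point on those structures. How high is the barrier of this step, and how does its value depend on the level that is named with it? For the energies a convention is needed: barriers are counted from the separated molecules; unless something else is named they are given in electronic energy, in the gas phase, at B3LYP-D3(BJ)/def2-SVP. At the geometry's own level the calculation finds a barrier of 3.8 kcal/mol in electronic energy above the separated molecules at B3LYP-D3(BJ)/def2-SVP in the gas phase. The product side is described by a reaction energy in electronic energy between the separate, relaxed molecules of the two sides at B3LYP-D3(BJ)/def2-SVP in the gas phase that comes to -84.5 kcal/mol. What does the level of the same name without the dispersion term give on these structures? The single points yield a barrier of 14.0 kcal/mol in electronic energy above the separated molecules at B3LYP/def2-SVP//B3LYP-D3(BJ)/def2-SVP in the gas phase, and going from B3LYP-D3(BJ)/def2-SVP to B3LYP/def2-SVP//B3LYP-D3(BJ)/def2-SVP, in electronic energy in the gas phase, raises the barrier, counted from the separated molecules, by 10.2 kcal/mol. Beside this barrier stands a reaction energy in electronic energy between the separate, relaxed molecules of the two sides at B3LYP/def2-SVP//B3LYP-D3(BJ)/def2-SVP in the gas phase that comes to -75.7 kcal/mol. The remaining level differs in both parts of its name. Computed there is a barrier of 6.8 kcal/mol in electronic energy above the separated molecules at PBE0-D3(BJ)/def2-TZVP//B3LYP-D3(BJ)/def2-SVP in the gas phase, accompanied by a reaction energy in electronic energy between the separate, relaxed molecules of the two sides at PBE0-D3(BJ)/def2-TZVP//B3LYP-D3(BJ)/def2-SVP in the gas phase that comes to -86.3 kcal/mol. Against the level of the geometry, going from B3LYP-D3(BJ)/def2-SVP to PBE0-D3(BJ)/def2-TZVP//B3LYP-D3(BJ)/def2-SVP, in electronic energy in the gas phase, raises the barrier, counted from the separated molecules, by 2.9 kcal/mol.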